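`C[C:3](=[CH2:4])[N-:1][N+:6]#[C:9]c1ccccc1Cl>>C[C:3]1=[N:1][N:6]=[C:9](c2ccccc2Cl)[CH2:4]1`

`C[C:3](=[CH2:4])[N-:1][N+:6]#[C:9]c1cccc(F)c1>>C[C:3]1=[N:1][N:6]=[C:9](c2cccc(F)c2)[CH2:4]1`

As drawn, from left to right, either reaction is a 1,5-electrocyclisation of an N-vinyl nitrile imine.

The single change between the two structures is the aryl group on C9: a 2-chlorophenyl group in the 2-chlorophenyl member, a 3-fluorophenyl group in the 3-fluorophenyl member. Everything else in the two reactants is drawn alike. Each is an open chain in which the methyl-bearing carbon C3 is doubly bonded to the methylene carbon C4 and singly bonded to N1, which carries the formal negative charge; N1 is bonded to N6, which carries the formal positive charge and is triply bonded to C9. In both reactions the new bond C9-C4 forms between the two chain ends, and no bond is drawn as breaking. C3-C4 drops to a single bond, N1-C3 rises to a double bond, and C9-N6 is drawn double in the product. The aryl group stands directly on C9, an atom of the new bond; the halogen lies further off on the ring, next to the attachment carbon for chlorine and one ring atom beyond that for fluorine. Each product has a five-membered ring of three carbon atoms and two adjacent nitrogen atoms. Its ring carbons bear the methyl group, the aryl group and two hydrogen atoms, respectively.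

The level and the medium stay the same throughout: B3LYP-D3(BJ)/def2-SVP, in the gas phase; no lower barrier is named where the two lie within 1.0 kcal/mol; each structure is optimised at B3LYP-D3(BJ)/def2-SVP, and the harmonic frequencies are computed on it at the same level; the two barriers have one kind of zero: the reactant at its lowest located minimum; zero-point-corrected means that the zero-point energy of the harmonic vibrations is added to the electronic energy.

In electronic energy the barrier is 19.2 kcal/mol for the 2-chlorophenyl member and 17.2 kcal/mol for the 3-fluorophenyl member; the gap is 2.0 kcal/mol, and the lower barrier is the 3-fluorophenyl member's.

For the 2-chlorophenyl member the barrier in the zero-point-corrected energy is 18.4 kcal/mol, for the 3-fluorophenyl member it is 16.5 kcal/mol; the 3-fluorophenyl member's is the lower by 1.9 kcal/mol.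

With the change of the kind of energy the 2-chlorophenyl member's barrier moves by -0.8 kcal/mol and the 3-fluorophenyl member's by -0.7 kcal/mol; taken as the 3-fluorophenyl member's barrier less the 2-chlorophenyl member's, the gap is -2.0 kcal/mol in electronic energy and -1.9 kcal/mol in the zero-point-corrected energy, a move of 0.1 kcal/mol.

Taking the counted pairs of the class together, 86 pairs of 59 reactions, a gap moves by 0.1 kcal/mol in the median where a barrier moves by 0.6 kcal/mol (sizes alone), and by 0.1 kcal/mol or less in eight pairs of ten; of the 41 pairs whose gap is called in electronic energy, the order is kept in the zero-point-corrected energy by 36, turned round by none and too close to call for 5; this pair is one of those counted.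

Where a further pair of the class comes in, take the gap in electronic energy as the estimate of the gap in the zero-point-corrected energy, usually to within 0.1 kcal/mol; a single barrier is another matter: its median move, 0.6 kcal/mol, is at least twice the gap's, 0.1 kcal/mol; how true the harmonic treatment is lies outside these numbers.

Worked on this pair: a move of 0.1 kcal/mol, within the 0.1 kcal/mol that eight of ten keep; and the order stands: the lower barrier is the 3-fluorophenyl member's in electronic energy and in the zero-point-corrected energy.

How often such an estimate holds was counted on some computed cases of the class; for further cases it may hold less often.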